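Question: how high is the barrier for `CC(=O)[C@@H:9]1[CH:3]=[CH:1][CH2:4][N:5]=[N:6]1` to lose dinitrogen and give `C=C/C=C/C(C)=O`, and what does its transition state look like?

At first sight the forecaster pictured a cycloreversion in which the ring would give up dinitrogen. The drawn reactant is a six-membered ring of four carbons and two nitrogens. Going round it, C9 bears the acetyl group and is joined to C3, C3 is doubly bonded to C1, C1 is joined to the methylene carbon C4, C4 is joined to N5, N5 is doubly bonded to N6, and N6 closes the ring at C9. In the step C9-N6 and C4-N5 break. C9-C3 rises to a double bond, C1-C4 rises to a double bond, and C3-C1 drops to a single bond. N5 and N6 leave as free dinitrogen.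

The forecaster reasoned that two weak carbon-nitrogen single bonds would be traded for a triple bond in dinitrogen and a conjugated diene. A driving force of that kind should give a transition state resembling the reactant, with the breaking bonds stretched only in part. The forecaster concluded that the transition state would be early. The forecaster argued that the barrier should be low for a bond-breaking event because the two nitrogens would gain so much on forming a triple bond. The two breaking bonds were expected to stretch unequally. The forecaster reasoned that the carbonyl of the acetyl group on C9 could delocalize the partial radical or anionic character building there as C9-N6 loosened. C9-N6 should therefore be distinctly longer at the transition state, while C4-N5 at the unsubstituted methylene carbon should stay shorter.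

Now the calculation, beginning with the energies. Unless something else is named, an energy here is an electronic energy at M06-2X/def2-TZVP on geometries from B3LYP-D3(BJ)/def2-SVP in the gas phase, and a barrier is counted from the reactant at its lowest located minimum. In the calculation the transition state has the acetyl carbonyl s-cis to the forming C9-C3 double bond and has a single imaginary frequency of 447i cm-1, and the path has a single stage. The loss of dinitrogen comes with a -40.8 kcal/mol reaction energy in electronic energy between the separate, relaxed molecules of the two sides at M06-2X/def2-TZVP//B3LYP-D3(BJ)/def2-SVP in the gas phase.

How high is the barrier on the way there? On the geometries optimised at B3LYP-D3(BJ)/def2-SVP, the saddle point's and those of the minima on both sides, the barrier in electronic energy above the reactant at its lowest located minimum in the gas phase comes to 6.6 kcal/mol at B3LYP-D3(BJ)/def2-SVP, 5.6 kcal/mol at B3LYP-D3(BJ)/6-31G(d), 8.9 kcal/mol at PBE0-D3(BJ)/def2-TZVP, 10.8 kcal/mol at ωB97X-D/6-311+G(d,p) and 9.7 kcal/mol at M06-2X/def2-TZVP. The blind forecast of 22.0 kcal/mol for the barrier in electronic energy above the reactant at its lowest located minimum at M06-2X/def2-TZVP//B3LYP-D3(BJ)/def2-SVP in the gas phase lies 12.3 kcal/mol over the calculated value.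

The bond at the acetyl-bearing carbon is the next question. The optimised structures have a C9-N6 distance of 1.51 Å at the reactant end of the path and a C9-N6 distance of 1.93 Å at the transition state. The forecast of 2.30 Å for C9-N6 is 0.37 Å longer than the calculated value.

At the methylene end, the calculation has a C4-N5 distance of 1.50 Å at the reactant end of the path and a C4-N5 distance of 1.67 Å at the transition state. The forecast of 1.97 Å for C4-N5 is 0.30 Å longer than the calculated value.

The bonding at the saddle point comes next, and the charges are IAO charges and the bond orders are of Wiberg's kind, in the IAO basis, at B3LYP-D3(BJ)/def2-SVP. The two breaking bonds stand at a C9-N6 bond order of 0.53 at the transition state and a C4-N5 bond order of 0.72. The remaining bonds of the ring show a C9-C3 bond order of 1.25, a C1-C4 bond order of 1.18 and a C3-C1 bond order of 1.65, and the departing nitrogens have an N5-N6 bond order of 2.32.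

The motion across the saddle point involves both breaking bonds: C9-N6 makes up 60% of the stretching of the two breaking bonds in the imaginary mode, and C4-N5 makes up 40% of the stretching of the two breaking bonds in the imaginary mode.

How far have these two bonds come? C9-N6 stands at 43% of its change in bond order at the transition state, and C4-N5 stands at 25% of its change in bond order. On average the two breaking bonds stand at 34% of their change in bond order. The blind forecast that the transition state would be early holds: the saddle point is early.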